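Believe nothing yet, and begin with what the drawing vouches for. In `CCC/[CH:1]=[CH:9]/[CH2:2][O:8][C:7](SC)=[S:3]`, C1 carries the propyl chain and a hydrogen, and a double bond joins it to C9. C9 is bonded to the methylene carbon C2, and C2 carries O8. O8 is bonded to C7, and C7 holds S3 by a double bond and also carries a sulfur with a methyl group on it. S3 and C1 are not bonded here.

The whole change is drawn as `CCC/[CH:1]=[CH:9]/[CH2:2][O:8][C:7](SC)=[S:3]>>CCC[C@H:1]([CH:9]=[CH2:2])[S:3][C:7](SC)=[O:8]`. The step drawn here, read from left to right, is a [3,3] rearrangement of an O-allylic thiono compound to the S-allylic thiolo compound, drawn as one step.

Check that atom by atom. S3-C1 forms and O8-C2 breaks. C7-O8 rises to a double bond while S3-C7 drops to a single bond; C2-C9 rises to a double bond while C9-C1 drops to a single bond. On the right of the arrow, C1 still carries the propyl chain and now bears S3, and C9 and C2 make up a vinyl group. In the calculation the reacting atoms form a ring of six atoms at the transition state, and its shape is a boat.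

The drawing is silent on how all this runs. Terms need pinning down before any number is allowed in. Throughout, the level is B3LYP-D3(BJ)/def2-SVP in the gas phase, the energies are given in electronic energy and a barrier is counted from the minimum at the reactant end of the path, unless something else is named. Also, by bond order is meant the Wiberg bond order in the IAO basis, by charge the IAO charge.

Take S3-C1 and O8-C2: what do they measure at a point at the very start of the stretch? 2% into the stretch of the path in which the bonds change, the electronic energy at B3LYP-D3(BJ)/def2-SVP in the gas phase stands at 14.7 kcal/mol above the minimum at the reactant end of the path; S3-C1 is 2.81 Å long (bond order 0.05), O8-C2 is 1.52 Å long (0.82).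

Where does the transition state lie? The transition state comes at 34% of the stretch of the path in which the bonds change.

And how high is it? The climb comes out as a barrier of 24.5 kcal/mol above the minimum at the reactant end of the path, in electronic energy at B3LYP-D3(BJ)/def2-SVP in the gas phase. Beside it stands a barrier of 30.0 kcal/mol above the minimum at the reactant end of the path, in electronic energy at ωB97M-V/def2-TZVP//B3LYP-D3(BJ)/def2-SVP in the gas phase.

Does O8-C2 really break in step with the making of S3-C1, or do the two bonds change one after the other? Along the path S3-C1 lags behind O8-C2.

At which place in the stretch does each of the two bonds reach the middle of its change? O8-C2 reaches half of its change at 30% of the stretch of the path in which the bonds change, and S3-C1 reaches half of its change at 50% of that stretch.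

In the calculation, the path has a single stage.

Past the transition state, what is left of O8-C2, and what has become of S3-C1? 74% into the stretch of the path in which the bonds change, the electronic energy at B3LYP-D3(BJ)/def2-SVP in the gas phase stands at 15.6 kcal/mol above the minimum at the reactant end of the path; S3-C1 is 2.26 Å long (bond order 0.70), O8-C2 is 2.41 Å long (0.06).

The point at 74% of that stretch is not the path's end: its energy stands 23.2 kcal/mol above the minimum at the product end of the path. The calculation gives a reaction energy that comes to -7.6 kcal/mol between the minima at the two ends of the path, in electronic energy at B3LYP-D3(BJ)/def2-SVP in the gas phase.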